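`O[c:7]1[n:8]o[cH:9][cH:4]1`

Which bonds have to be made and broken between C7, N8, C9 and C4 as you go through `O[c:7]1[n:8]o[cH:9][cH:4]1>>O[C:7]1=[CH:4][C@@H:9]2O[N:8]12`? A carbon-nitrogen bond forms, an aromatic carbon-carbon bond becomes a double bond, an aromatic carbon-carbon bond becomes a single bond, an aromatic carbon-nitrogen bond becomes a single bond, an aromatic carbon-oxygen bond becomes a single bond and an aromatic nitrogen-oxygen bond becomes a single bond: this pattern the step shares with the other members of its class, steps that start from one molecule, all from two public data sets, all recomputed at one level. The class takes in which changing bonds share an atom and leaves out all else in a structure; in size the members go up to 10 non-hydrogen atoms.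

Start with what you have on the left. The reactant is a single five-membered aromatic ring, and you walk it as C7, N8, an unlabelled oxygen, C9, C4, and back to C7. What sits on these atoms? C7 carries a hydroxy group, C9 and C4 carry one hydrogen each, and N8 carries nothing beyond its two ring neighbours.

Now take the changes one by one. What has to be made? N8-C9 forms, a new bond between two atoms that the ring oxygen separates in the reactant. Does any bond break outright? None does; each of the others changes its order. C9-C4 drops to a single bond, and C7-N8 drops to a single bond as well. C7-C4 rises to a double bond, the one double bond you find in the product.

What is new in the product? The bond N8-C9 is shared by two rings: a three-membered ring, with the oxygen as its third atom, and a four-membered ring, which also holds C7 and C4. N8 now has three ring bonds, and C9, with its hydrogen, is a stereocentre bonded to four different neighbours.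

In this class one molecule passes through the saddle point; its barriers here are measured from the minimum at the reactant end of the path, at B3LYP-D3(BJ)/def2-SVP, gas phase, on that level's own geometries and harmonic frequencies. To the electronic barrier is added the change in zero-point energy, the energy that a molecule's vibrations keep even at absolute zero. This step's barrier: 96.8 kcal/mol in electronic energy, 93.5 kcal/mol with zero-point energy; the correction is -3.3 kcal/mol. The class is counted over 32 steps: their median correction is -3.2 kcal/mol, and four in five of them fall between -3.6 kcal/mol and -2.5 kcal/mol; the step told here lies inside that range. To estimate a further step of this class, take 3.2 kcal/mol off its electronic barrier and expect to be within 0.7 kcal/mol, as for at least four in five counted steps. Here: 93.6 kcal/mol with the median correction, 93.5 kcal/mol by the calculation: 0.1 kcal/mol apart, inside the margin.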